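Start with what sits on the reacting atoms in this drawing: `CN(C)C(=O)[CH:4]=[N+:7]=[N-:2].C[C:5]([N+](=O)[O-])=[CH2:1]>>CN(C)C(=O)[C@@H:4]1[N:7]=[N:2][CH2:1][C@:5]1(C)[N+](=O)[O-]`. On the left stands `CN(C)C(=O)[CH:4]=[N+:7]=[N-:2]`, a diazo compound. Its carbon, C4, carries one hydrogen and a dimethylamide group, joined through the carbonyl carbon. C4 is bonded to N7, which bears the formal plus charge, and N7 is bonded to the end nitrogen N2, which bears the formal minus charge. The partner is `[CH2:1]=[C:5](C)[N+](=O)[O-]`, an alkene with two different ends. C5 carries a nitro group and a methyl group, and C1 is a bare methylene end with two hydrogens. So one end of the alkene carries both substituents and the other carries none.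

Now read the connections off the product, `CN(C)C(=O)[C@@H:4]1[N:7]=[N:2][CH2:1][C@:5]1(C)[N+](=O)[O-]`. C4 is joined to C5, and the end nitrogen N2 is joined to the methylene carbon C1. The carbon with the amide group meets the carbon with the nitro group, so these two substituents end up on neighbouring ring atoms. Going round the ring from C4 gives N7, N2, C1, C5 and back to C4: a ring of five atoms, with a nitrogen-nitrogen double bond inside it. Every atom of both partners is still present in the product. Two bonds form, C4-C5 and N2-C1. C4-N7 drops to a single bond, and so does C5-C1. The formal charges on N7 and N2 are gone in the product. C4 and C5 each carry four different groups, and both are drawn with a defined configuration.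

At the saddle point the reacting atoms form a ring of five atoms, and the amide carbonyl group is s-trans to the C4-N7 bond. How high is the barrier to that saddle point?

Energies are electronic, at B3LYP-D3(BJ)/def2-SVP; the barrier is counted from the complex of the two partners; each number in a solvent rests on single points at the gas-phase geometries and is set against the gas phase; 0.5 kcal/mol or less counts as about the same. For this ring closure the calculation gives a barrier of 20.7 kcal/mol in the gas phase. The conductor-like model lowers the barrier by 1.3 kcal/mol in acetonitrile and lowers it by 0.7 kcal/mol in toluene. SMD lowers the barrier by 1.4 kcal/mol in acetonitrile and lowers it by 0.5 kcal/mol in toluene: the second counts as about the same as in the gas phase. The conductor-like model and SMD lie within 0.5 kcal/mol of each other in the barrier, for each solvent. Charges are IAO charges. The labelled atoms are the diazo carbon C4, its two nitrogens N7 and N2, and the alkene carbons C5 and C1: C4-C5 and N2-C1 form, while C4-N7 and C5-C1 drop to a single bond. The labelled atoms bear 0.33 e less charge, whatever its sign, at the transition state than at the reactant end of the path. Take 100 steps computed alike whose labelled atoms bear over 0.10 e less charge, signs aside, at the transition state: acetonitrile in the conductor-like model lowers the barrier in 31 of them, leaves it about the same in 36 and raises it in 33; this step is among the 31 with the lower barrier; in SMD acetonitrile lowers this step's barrier.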